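The first thought on seeing the structures would be to follow the chain of atoms from one end of the molecule to the other. The step in question is `C[C:5]([CH3:9])=[CH:8]/[C:1](C)=[N:2]/c1ccccc1Cl>>C[C:5](=[CH2:9])/[CH:8]=[C:1](/C)[NH:2]c1ccccc1Cl`.

The step drawn here, read from left to right, is a [1,5] sigmatropic shift of hydrogen from a methyl group, cis to the imine carbon and facing the lone pair of nitrogen, to the nitrogen of a 1-azadiene, giving a dienamine.

Reading the drawing atom by atom, H9 sits on C9, a carbon of one of the two methyl groups on C5. C5 carries a double bond to C8, which bears one hydrogen. C8 is joined by a single bond to C1, which bears the third methyl group. C1 carries a double bond to N2, and N2 bears the aryl ring with its chlorine. On the right of the arrow, the former H9 stands on N2. H9-C9 breaks and H9-N2 forms. In the same redrawing, C9-C5 and C8-C1 rise to double bonds, while C5-C8 and C1-N2 drop to single bonds.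

The forecaster reasoned that the double bonds would reorganise in concert with the hydrogen transfer. The forecaster reasoned that the barrier would come from bridging the gap between C9 and N2 while the backbone would flatten and the methyl carbon would rehybridise. The forecaster judged that nitrogen should help, because the new bond to it should be strong and its lone pair should assist. It expected the dienamine to be a little less stable than the imine. It reasoned that this should shift the transition state somewhat toward product. It argued that the hydrogen transfer should still keep the transition state essentially symmetric in bond orders. It guessed a value for the barrier and a length for each of H9-C9 and H9-N2, and it judged that the transition state would be central.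

Now to the computed path. The optimised transition state comes with a single imaginary frequency of 1717i cm-1, and the path has a single stage.

Start with the bond that is being lost. The start of the path has H9-C9 measuring 1.10 Å at the reactant end of the path. The optimised transition state shows H9-C9 measuring 1.41 Å at the transition state. The forecast of 1.42 Å for H9-C9 was 0.01 Å too long, which counts as a hit.

Over on the nitrogen side, the finished bond comes out with H9-N2 measuring 1.02 Å at the product end of the path. The transition state has H9-N2 measuring 1.30 Å at the transition state. For this distance, the forecast of 1.36 Å for H9-N2 was 0.06 Å too long, which counts as a hit.

Distances alone leave open how far the electrons have moved, and for that a chemist turns to bond orders and charges: the bond orders are of Wiberg's kind, in the IAO basis and the charges are IAO charges, at B3LYP-D3(BJ)/def2-SVP. The moving hydrogen carries 0.16 e on H9 at the reactant end of the path, and then 0.22 e on H9 at the transition state. The carbon it leaves has -0.39 e on C9 at the reactant end of the path, and then -0.46 e on C9 at the transition state. The nitrogen it reaches has -0.28 e on N2 at the reactant end of the path, and then -0.29 e on N2 at the transition state.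

The two bonds to hydrogen show an H9-N2 bond order of 0.45 and an H9-C9 bond order of 0.43. Along the backbone, the new double bonds stand at a C9-C5 bond order of 1.34 and a C8-C1 bond order of 1.34. The old double bonds stand at a C5-C8 bond order of 1.42 and a C1-N2 bond order of 1.44. H9-N2 has covered 53% of the way to its product bond order, and H9-C9 has covered 55% of the way to its product bond order. The two forming and breaking bonds have made 54% of their change in bond order on average, and the calculation adds a synchronicity of 0.97 at the transition state. The blind forecast that the transition state would be central holds: the transition state is central.

That leaves the energy. Here the level is B3LYP-D3(BJ)/def2-TZVP//B3LYP-D3(BJ)/def2-SVP in the gas phase, energies are told in electronic energy and a barrier is measured from the reactant at its lowest located minimum, save where something else is named. Between the two ends of the step, the calculation gives a 4.1 kcal/mol reaction energy between the reactant and the product, each at its lowest located minimum, in electronic energy at B3LYP-D3(BJ)/def2-TZVP//B3LYP-D3(BJ)/def2-SVP in the gas phase. The climb to the transition state comes out as a 27.3 kcal/mol barrier above the reactant at its lowest located minimum, in electronic energy at B3LYP-D3(BJ)/def2-TZVP//B3LYP-D3(BJ)/def2-SVP in the gas phase. The blind forecast of 36.0 kcal/mol for the barrier in electronic energy above the reactant at its lowest located minimum at B3LYP-D3(BJ)/def2-TZVP//B3LYP-D3(BJ)/def2-SVP in the gas phase was 8.7 kcal/mol too high.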